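Which groups sit at the reacting atoms? In `CC(C)[C:2](=[CH2:6])[N-:4][N+:1]#[C:9]C` an isopropyl group sits on C2 and a methyl group on C9, while C6 is the terminal methylene carbon, double-bonded to C2. The other side of the step is `CC(C)[C:2]1=[N:4][N:1]=[C:9](C)[CH2:6]1`. As drawn, from left to right, this step is a 1,5-electrocyclisation of an N-vinyl nitrile imine.

What is each molecule? The reactant is an open chain with a negative formal charge on N4 and a positive formal charge on N1, and N1 is triply bonded to C9. The product carries no formal charges. It is a five-membered ring. C6 stands in it as a methylene carbon between C2 and C9, and N4 and N1 are its two adjacent nitrogens.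

Which bonds are new, and which are gone? C9-C6 forms and closes the ring. No bond breaks. C2-C6 drops to a single bond. N4-C2 rises to a double bond. C9-N1 drops to a double bond.

Each reaction energy is taken between the reactant and the product, each at its lowest located minimum; the energies are electronic, in the gas phase; both levels are run on one set of geometries, from B3LYP-D3(BJ)/def2-SVP. At B3LYP-D3(BJ)/def2-SVP this step's reaction energy is -39.5 kcal/mol; at ωB97M-V/def2-TZVP it is -50.6 kcal/mol: the reaction energy shifts by -11.1 kcal/mol. Among the 133 steps counted for this class, the shift has a median of -11.2 kcal/mol, eight of ten from -12.4 kcal/mol to -10.3 kcal/mol; this step is among those counted and lies inside that span. Given a further step of the class, its reaction energy at B3LYP-D3(BJ)/def2-SVP less 11.2 kcal/mol stands for the one at ωB97M-V/def2-TZVP; the margin is 1.2 kcal/mol, that span's farthest reach from its median; that margin is on the change of level alone. For this step the rule yields -39.5 kcal/mol less 11.2 kcal/mol, that is -50.7 kcal/mol; at ωB97M-V/def2-TZVP the calculation gives -50.6 kcal/mol; 0.1 kcal/mol apart, inside the margin.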